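`C[CH:9]1[O:4][CH:11](N)[NH:2]1>>[H]/[N:2]=[CH:11]\N.C[CH:9]=[O:4]` is the first reaction and `C#[C:5]/[N+:8]([C-:1]=C)=[C:3](/C)O>>C#[C:5][C:1](=C)/[N:8]=[C:3](\C)O` is the second reaction. Do their barriers keep their order and their distance from each other on the way from electronic energy to free energy?

I begin with the molecules themselves, the way I read any scheme. The starting material of the first reaction, `C[CH:9]1[O:4][CH:11](N)[NH:2]1`, is a saturated ring of four atoms, and every one of them is labelled. Going round, C9 is bonded to O4, O4 to C11, C11 to N2, and N2 to C9 again. C9 is a carbon with a methyl group and one hydrogen. C11 is a carbon with an amino group outside the ring and one hydrogen. N2 carries a hydrogen of its own, and O4 is a plain ether oxygen between the two carbons. No atom bears a formal charge.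

The ring comes apart across two opposite sides. C9-N2 breaks, and C11-O4 breaks. The two sides that remain are C9-O4, which rises to a double bond, and C11-N2, which rises to a double bond too. What is there at the end is two molecules: `C[CH:9]=[O:4]`, which is acetaldehyde with its carbonyl group, and `[H]/[N:2]=[CH:11]\N`, an amidine in which C11 holds the untouched amino group and the imine nitrogen N2. The hydrogens on N2, C9 and C11 all stay where they were. At the transition state the reacting atoms form a ring of four atoms, the same four that make up the ring of the starting material.

The starting material of the second reaction, `C#[C:5]/[N+:8]([C-:1]=C)=[C:3](/C)O`, is an open chain with two formal charges. N8 is a positively charged nitrogen with three carbon neighbours. One is C5, the inner carbon of an ethynyl group. One is C1, a negatively charged carbon that is also doubly bonded to a terminal methylene group. The third is C3, doubly bonded to N8 and carrying a methyl group and a hydroxyl group. Plus and minus sit on neighbouring atoms, N8 and C1.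

Here the ethynyl group moves over by one atom. N8-C5 breaks and C1-C5 forms. The product `C#[C:5][C:1](=C)/[N:8]=[C:3](\C)O` is a single neutral molecule. C1 now carries the ethynyl group, the methylene group and N8, and N8 has two neighbours, C1 and C3, with the double bond to C3 drawn on both sides of the arrow. The methyl and hydroxyl groups on C3 are untouched, and both formal charges are gone. What is new is a carbon chain in which a triple bond and a double bond are joined by the single bond C1-C5.

Set side by side, both schemes break a carbon-nitrogen bond, and both end with a carbon-nitrogen double bond in a product. The differences are many. One starting material is a neutral ring with single bonds only, the other a charged chain with a triple bond and two double bonds. In one, two bonds break and none forms; in the other, one bond breaks and one forms. In one the oxygen is among the labelled atoms and ends up in a carbonyl group; in the other the oxygen stays a hydroxyl group throughout. On the count of molecules and on hydrogen, the first reaction turns one molecule into two, the second reaction one into one; in neither is a hydrogen among the atoms whose bonds form or break.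

What does each barrier come to, one kind of energy at a time?

All barriers here stand at ωB97M-V/def2-TZVP on geometries from B3LYP-D3(BJ)/def2-SVP in the gas phase; each barrier is counted from the minimum at the reactant end of the path. Zero-point and thermal terms come from the frequencies at B3LYP-D3(BJ)/def2-SVP, at 298.15 K. The barrier of the first reaction, kind by kind, in kcal/mol: 27.8 (electronic energy), 25.5 (with zero-point energy), 25.8 (enthalpy), 25.2 (free energy, harmonic, 1 atm), 25.2 (free energy, low modes after Grimme, 1 M). The barrier of the second reaction, kind by kind, in kcal/mol: 29.8 (electronic energy), 28.7 (with zero-point energy), 28.7 (enthalpy), 28.8 (free energy, harmonic, 1 atm), 28.7 (free energy, low modes after Grimme, 1 M).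

What does the zero-point energy do to each? In the calculation, zero-point energy shifts the first reaction's barrier by -2.3 kcal/mol and the second reaction's by -1.1 kcal/mol; 1.2 kcal/mol lies between the two steps, and the lower one is the first reaction's. And the step from enthalpy to free energy? By the computed frequencies, going from enthalpy to free energy (harmonic, 1 atm) moves the first reaction's barrier by -0.6 kcal/mol and the second's by +0.1 kcal/mol: about the same step in both.

How do these zero-point steps stand among other computed reactions of the same sort? For the ring opening, -2.3 kcal/mol is the first reaction's zero-point step; the 1,588 computed reactions in which one molecule ends as more have a median of -4.2 kcal/mol, with the first tenth at -6.1 kcal/mol and the last at -2.3 kcal/mol: it lies between the two tenths. For the shift of the ethynyl group, among the 5,363 computed reactions in which one molecule stays one the zero-point step has a median of -2.2 kcal/mol and its first and last tenth at -3.9 kcal/mol and -0.9 kcal/mol: the second reaction's, -1.1 kcal/mol, lies between these two tenths.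

What of the standard state? From 1 atm to 1 M neither free-energy barrier moves: in each reaction one species becomes one saddle point.

Now back to the opening question. Across the whole walk, in electronic energy the second reaction's barrier is the higher by 2.0 kcal/mol, in free energy (low modes after Grimme, 1 M) by 3.5 kcal/mol: the gap has grown by 1.5 kcal/mol. And how often does the zero-point step fall this way round in pairs of this kind? As in 66 of 100 pairs of this kind, the reaction whose molecule ends as more has the lower zero-point step.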